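Five atoms make up the ring in which the bonds change at the saddle point of `CC(C)/[CH:8]=[S+:2]/[O-:7].CN(C)C(=O)[CH:3]=[CH2:4]>>CC(C)[C@@H:8]1[S:2][O:7][CH2:4][C@@H:3]1C(=O)N(C)C`: C8, S2, O7, C4 and C3. As drawn, from left to right, this step is a 1,3-dipolar cycloaddition of a sulfine (a thiocarbonyl oxide) to an alkene. What can be trusted before any calculation? Only the drawing, so begin there. C8 carries the isopropyl group and is doubly bonded to S2, which bears the formal positive charge. O7, attached to S2, bears the negative one. In the alkene, C3 carries the dimethylamide group and C4 is the methylene end. C8-C3 forms, and O7-C4 forms. C8-S2 drops to a single bond. C3-C4 drops to a single bond. The saddle point in question is the endo one, with the amide carbonyl group s-cis to the C3-C4 double bond.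

What has to be known next is where the structures come from. The saddle point and the minima on both sides were optimised at B3LYP-D3(BJ)/def2-SVP, and every other level named below is a single point on those structures. That leaves three questions open. How high is the barrier at each level? What reaction energy stands beside it? How far does each number lie from the one at the level of the optimisation? One convention has to be settled before any energy can be read: barriers are counted from the separated molecules; unless something else is named they are given in electronic energy, in the gas phase, at B3LYP-D3(BJ)/def2-SVP.

Start, then, with the level of the optimisation. The calculation finds a barrier in electronic energy above the separated molecules at B3LYP-D3(BJ)/def2-SVP in the gas phase that comes to 2.6 kcal/mol. Beside it stands a -44.5 kcal/mol reaction energy in electronic energy between the separate, relaxed molecules of the two sides at B3LYP-D3(BJ)/def2-SVP in the gas phase.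

What happens when the basis set alone is changed, to B3LYP-D3(BJ)/def2-TZVP? The same geometries yield a barrier in electronic energy above the separated molecules at B3LYP-D3(BJ)/def2-TZVP//B3LYP-D3(BJ)/def2-SVP in the gas phase that comes to 13.1 kcal/mol. For the two sides there is a -25.4 kcal/mol reaction energy in electronic energy between the separate, relaxed molecules of the two sides at B3LYP-D3(BJ)/def2-TZVP//B3LYP-D3(BJ)/def2-SVP in the gas phase. In electronic energy in the gas phase, the change from B3LYP-D3(BJ)/def2-SVP to B3LYP-D3(BJ)/def2-TZVP//B3LYP-D3(BJ)/def2-SVP raises the barrier, counted from the separated molecules, by 10.5 kcal/mol.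

Does another functional alter the answer, with PBE0-D3(BJ)/def2-SVP? On the same geometries there is a barrier in electronic energy above the separated molecules at PBE0-D3(BJ)/def2-SVP//B3LYP-D3(BJ)/def2-SVP in the gas phase that comes to 2.1 kcal/mol. The two sides stand at a -51.6 kcal/mol reaction energy in electronic energy between the separate, relaxed molecules of the two sides at PBE0-D3(BJ)/def2-SVP//B3LYP-D3(BJ)/def2-SVP in the gas phase. In electronic energy in the gas phase, the change from B3LYP-D3(BJ)/def2-SVP to PBE0-D3(BJ)/def2-SVP//B3LYP-D3(BJ)/def2-SVP moves the barrier, counted from the separated molecules, by 0.5 kcal/mol, which counts as about the same.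

And with that functional on the other basis set, PBE0-D3(BJ)/def2-TZVP? Those geometries now carry a barrier in electronic energy above the separated molecules at PBE0-D3(BJ)/def2-TZVP//B3LYP-D3(BJ)/def2-SVP in the gas phase that comes to 11.7 kcal/mol. Its companion is a -34.2 kcal/mol reaction energy in electronic energy between the separate, relaxed molecules of the two sides at PBE0-D3(BJ)/def2-TZVP//B3LYP-D3(BJ)/def2-SVP in the gas phase. In electronic energy in the gas phase, the change from B3LYP-D3(BJ)/def2-SVP to PBE0-D3(BJ)/def2-TZVP//B3LYP-D3(BJ)/def2-SVP raises the barrier, counted from the separated molecules, by 9.1 kcal/mol.

Two levels remain to be checked. What of B3LYP/6-31G(d)? There the structures carry a barrier in electronic energy above the separated molecules at B3LYP/6-31G(d)//B3LYP-D3(BJ)/def2-SVP in the gas phase that comes to 15.7 kcal/mol. The two sides come with a -31.2 kcal/mol reaction energy in electronic energy between the separate, relaxed molecules of the two sides at B3LYP/6-31G(d)//B3LYP-D3(BJ)/def2-SVP in the gas phase. In electronic energy in the gas phase, the change from B3LYP-D3(BJ)/def2-SVP to B3LYP/6-31G(d)//B3LYP-D3(BJ)/def2-SVP raises the barrier, counted from the separated molecules, by 13.1 kcal/mol.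

And what of M06-2X/6-311+G(d,p)? On those geometries there is a barrier in electronic energy above the separated molecules at M06-2X/6-311+G(d,p)//B3LYP-D3(BJ)/def2-SVP in the gas phase that comes to 7.9 kcal/mol. For the two sides the same geometries yield a -46.7 kcal/mol reaction energy in electronic energy between the separate, relaxed molecules of the two sides at M06-2X/6-311+G(d,p)//B3LYP-D3(BJ)/def2-SVP in the gas phase. In electronic energy in the gas phase, the change from B3LYP-D3(BJ)/def2-SVP to M06-2X/6-311+G(d,p)//B3LYP-D3(BJ)/def2-SVP raises the barrier, counted from the separated molecules, by 5.3 kcal/mol. Outside that comparison, ωB97M-V/def2-TZVP, which benchmarks usually find more accurate, gives this step a barrier of 14.6 kcal/mol and a reaction energy of -35.0 kcal/mol on the same geometries.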